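`C=[C:1]([C:3](=O)O)[C:8](N)=[O:2]`

C3-O2 to form, C3-C1 to break: that is the work to be done in `C=[C:1]([C:3](=O)O)[C:8](N)=[O:2]>>C=[C:1]=[C:8](N)[O:2][C:3](=O)O`. A class means here the same pattern of bonds that form, break or change their order, between the same elements; its members are steps of two public data sets, computed anew.

Now read the reactant, `C=[C:1]([C:8](N)=[O:2])[C:3](=O)O`. What is it? One neutral molecule, a small open chain with C1 at its centre. C1 carries a methylene end through a double bond, and it carries two carbonyl carbons through single bonds. Which two? C3 belongs to a carboxylic acid group, with its own carbonyl oxygen and its hydroxyl group. C8 belongs to a primary amide group: it holds the amino group and, through a double bond, O2. Count along the chain from O2 to C3 and you pass C8 and C1.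

What else has to change? C8-C1 rises to a double bond in the same step, and C8-O2 drops to a single bond. And the hydrogens? They stay where they are: the amino group, the hydroxyl group and the methylene end keep all their bonds to hydrogen, and reactant and product are isomers. At the saddle point, the reacting atoms C1, C8, O2 and C3 form a ring of four atoms.

What is new in the product, `C=[C:1]=[C:8](N)[O:2][C:3](=O)O`? C1 now bears two double bonds, one to the methylene carbon and one to C8. That unit is an allene. C8 bears the amino group and O2, and O2 links C8 to C3. C3 now bears three oxygens: O2, the carbonyl oxygen and the hydroxyl oxygen.

Geometries from B3LYP-D3(BJ)/def2-SVP; on them electronic energies in the gas phase, barriers from the minimum at the reactant end of the path. From M06-2X/def2-TZVP to ωB97M-V/def2-TZVP this step's barrier goes from 68.8 kcal/mol to 68.7 kcal/mol: by -0.1 kcal/mol. The class's own record, 241 steps computed alike: a median move of -0.4 kcal/mol, eight of ten from -1.3 kcal/mol to +0.7 kcal/mol: this step lies inside that span. A small median move, -0.4 kcal/mol: what counts on a next step of this class computed alike is the allowance, 1.1 kcal/mol around the barrier at M06-2X/def2-TZVP with the median added: it held in eight of ten or more of these steps. For this step the sum is 68.4 kcal/mol and the barrier at ωB97M-V/def2-TZVP 68.7 kcal/mol: 0.3 kcal/mol apart, within the allowance; without the median added the miss is 0.1 kcal/mol; this step is itself among the 241 steps counted.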